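`C[Si:6](C)(C)[C:7](C1CCCC1)=[O:9]`

On the carbonyl carbon C7 of `C[Si:6](C)(C)[C:7](C1CCCC1)=[O:9]` sit a trimethylsilyl group, attached through Si6, and a cyclopentyl group, attached through a ring carbon that bears one hydrogen. The cyclopentyl group is a saturated ring of five carbons. The drawn product is `C[Si:6](C)(C)[O:9][C:7]C1CCCC1`. The step drawn here, read from left to right, is a 1,2-shift of silicon from carbon to oxygen in an acylsilane. In the reactant, Si6 has four single bonds, three to methyl carbons and one to C7. C7 carries no hydrogen, and O9 is bound to C7 alone, by a double bond. No formal charge is drawn on any atom of either structure. Si6-C7 breaks and Si6-O9 forms, and C7-O9 drops to a single bond. O9 now bridges Si6 and C7 through two single bonds. C7 in the product has just two bonds, one to O9 and one to the ring carbon, and no hydrogen. That is a carbene carbon, with a trimethylsilyloxy group and the cyclopentyl group as its two substituents. One level serves throughout, B3LYP-D3(BJ)/def2-SVP, and the energies are electronic; each barrier stands above the reactant at its lowest located minimum; a solvent model enters by single points alone, on the geometries optimised in the gas phase. This step has a barrier of 37.4 kcal/mol in the gas phase and one of 39.1 kcal/mol in a conductor-like polarizable continuum model of acetonitrile; the shift with the change of medium is +1.7 kcal/mol. With 105 steps of this class counted, this change of medium moves the barrier by +1.0 kcal/mol in the median; +0.2 kcal/mol to +1.7 kcal/mol covers eight of ten steps; this step is one of the counted; it lies at the upper edge of that span. As for a further step of this class, the class's rule gives that step's barrier in the conductor-like model of acetonitrile as the one in the gas phase plus 1.0 kcal/mol; the margin on that is 0.8 kcal/mol, the span's greatest distance from the median; no error of a continuum model is in that margin, only the spread of the shift; more than half of the median shift is margin here (0.8 kcal/mol of 1.0 kcal/mol): the direction carries to a further step, the size much less so. Carried out on this step, the rule gives 37.4 kcal/mol plus 1.0 kcal/mol, that is 38.4 kcal/mol; the barrier computed in the conductor-like model of acetonitrile is 39.1 kcal/mol; the two lie 0.7 kcal/mol apart, inside the margin; with nothing added the gap would be 1.7 kcal/mol. On the same geometries the more reliable ωB97M-V/def2-TZVP gives this step a gas-phase barrier of 30.0 kcal/mol.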